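Take the drawn reaction, `COC(=O)[C:7]1=[C:5](c2ccc([N+](=O)[O-])cc2)[CH2:4][C:3](=[O:1])[CH2:8]1>>COC(=O)[C:7]([C:5](c1ccc([N+](=O)[O-])cc1)=[CH2:4])=[CH2:8].[C-:3]#[O+:1]`, and look first at what sits around the reacting atoms. The ring as drawn has five atoms. C3 is the ketone carbon, carrying O1, and a methylene group stands on each side of it, C4 and C8. C4 is bonded to C5, which carries the nitrophenyl group. C8 is bonded to C7, which carries the ester group. C5 and C7 share the ring double bond, so both substituted carbons sit one atom away from the methylene groups.

Now compare the two sides. C4-C3 and C8-C3 break, and C3 leaves with O1 as carbon monoxide, `[C-]#[O+]`. What remains is an open chain, `[CH2:8]=[C:7]([C:5](=[CH2:4])c1ccc([N+](=O)[O-])cc1)C(=O)OC`. C4-C5 rises to a double bond, C7-C8 rises to a double bond, C3-O1 rises to a triple bond, and C5-C7 drops to a single bond.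

The step drawn here, read from left to right, is a cheletropic loss of carbon monoxide from a cyclic ketone to a diene.

As a bench chemist, I have two plain questions. How high is the pass over this step? And when several barriers can be quoted for one saddle point, which number goes in the notebook?

To keep the numbers straight, what follows is electronic energy at ωB97M-V/def2-TZVP on geometries from B3LYP-D3(BJ)/def2-SVP in the gas phase wherever nothing else is named, with each barrier counted from the reactant at its lowest located minimum. For the pass itself, the calculation finds a barrier of 54.8 kcal/mol in electronic energy above the reactant at its lowest located minimum at ωB97M-V/def2-TZVP//B3LYP-D3(BJ)/def2-SVP in the gas phase.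

Now comes the walk through the kinds of energy, beginning with the vibrations at their zero point. This step shows a barrier of 52.3 kcal/mol in electronic energy with zero-point energy above the reactant at its lowest located minimum at ωB97M-V/def2-TZVP//B3LYP-D3(BJ)/def2-SVP in the gas phase.

The enthalpy of activation is the heat content of the transition state minus that of the starting molecule, at constant pressure and with thermal motion included. For this ketone the figure is a barrier of 52.7 kcal/mol in enthalpy above the reactant at its lowest located minimum at ωB97M-V/def2-TZVP//B3LYP-D3(BJ)/def2-SVP in the gas phase.

Next in line stands a barrier of 51.9 kcal/mol in free energy (harmonic, 1 atm) above the reactant at its lowest located minimum at ωB97M-V/def2-TZVP//B3LYP-D3(BJ)/def2-SVP in the gas phase. The low modes get a separate treatment in a barrier of 52.1 kcal/mol in free energy (low modes after Grimme, 1 atm) above the reactant at its lowest located minimum at ωB97M-V/def2-TZVP//B3LYP-D3(BJ)/def2-SVP in the gas phase.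

The standard state comes last. The harmonic route gives a barrier of 51.9 kcal/mol in free energy (harmonic, 1 M) above the reactant at its lowest located minimum at ωB97M-V/def2-TZVP//B3LYP-D3(BJ)/def2-SVP in the gas phase. The route with the low modes gives a barrier of 52.1 kcal/mol in free energy (low modes after Grimme, 1 M) above the reactant at its lowest located minimum at ωB97M-V/def2-TZVP//B3LYP-D3(BJ)/def2-SVP in the gas phase.

From where is the climb counted? The step starts from one molecule, `COC(=O)C1=C(c2ccc([N+](=O)[O-])cc2)CC(=O)C1`, so no pair of partners comes into it. The path does begin at a minimum of its own, though, and that minimum is a second starting point. From there the calculation has a barrier of 54.7 kcal/mol in electronic energy above the minimum at the reactant end of the path at ωB97M-V/def2-TZVP//B3LYP-D3(BJ)/def2-SVP in the gas phase.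

Where does the step lead? It ends with the diene and carbon monoxide, and the calculation assigns it a reaction energy of 23.0 kcal/mol in electronic energy between the minima at the two ends of the path at ωB97M-V/def2-TZVP//B3LYP-D3(BJ)/def2-SVP in the gas phase. A second figure for the same step is a reaction energy of 28.1 kcal/mol in electronic energy between the minima at the two ends of the path at B3LYP-D3(BJ)/def2-SVP in the gas phase.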